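`C[Si](C)(C)[N:8]=[N+:7]=[N-:2].CC(=O)[C:6]#[CH:5]`

Are N8-C6 and N2-C5 the bonds to be made in `C[Si](C)(C)[N:8]=[N+:7]=[N-:2].CC(=O)[C:6]#[CH:5]>>CC(=O)[c:6]1[n:8]([Si](C)(C)C)[n:7][n:2][cH:5]1`, and what becomes of N7-N2 and C6-C5? The step drawn here, read from left to right, is a 1,3-dipolar cycloaddition of an azide to an alkyne.

What are the two molecules? The first is trimethylsilyl azide, a chain of three nitrogens in the order N8, N7, N2. N8 carries the trimethylsilyl group through a silicon-nitrogen bond. N7, in the middle, has a formal positive charge, and N2, at the open end of the chain, has a formal negative charge. The second is a terminal alkyne whose triple bond joins C6 and C5. C6 carries the acetyl group and C5 carries one hydrogen.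

Which atoms meet? The two ends of the azide chain each take a carbon of the alkyne. N8-C6 forms between the nitrogen that bears the silyl group and the carbon that bears the acetyl group. N2-C5 forms between the open end of the chain and the carbon that bears the hydrogen.

Does anything break? No bond breaks in the drawn reaction, and every atom of both molecules appears in the product. N7 and N2 stay bonded to each other, and so do C6 and C5. N7-N2 is a double bond in the azide and a ring bond in the product. C6-C5 is a triple bond in the alkyne and a ring bond in the product.

What is new in the product? It has a five-membered ring of three nitrogens and two carbons, closed by the two new bonds. The silyl group and the acetyl group now stand on neighbouring ring atoms, and the formal charges of the azide are gone.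

Counted from the separated molecules: electronic energies, gas phase, geometries from B3LYP-D3(BJ)/def2-SVP throughout. This step's barrier reads 10.1 kcal/mol at B3LYP-D3(BJ)/def2-SVP and 15.1 kcal/mol at B3LYP-D3(BJ)/def2-TZVP, a move by +5.0 kcal/mol. For that change the class's median is +3.6 kcal/mol over 125 steps computed alike; eight of ten lie between +3.0 kcal/mol and +4.8 kcal/mol; this step lies over the upper end of that span. What to allow for on a next step of this class computed alike: 1.2 kcal/mol around the barrier at B3LYP-D3(BJ)/def2-SVP with the class's median added, as in eight of ten or more of these steps. This step's own sum, 13.7 kcal/mol, misses its barrier at B3LYP-D3(BJ)/def2-TZVP by 1.4 kcal/mol: more than the allowance.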